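The bonds at stake are read off the drawn reaction, `FC(F)(F)[C:1]#[C:4]C(F)(F)F.C[B:3](Cl)[Cl:9]>>C[B:3](Cl)/[C:1](C(F)(F)F)=[C:4](/C(F)(F)F)[Cl:9]`: C1-B3 and C4-Cl9 form, and B3-Cl9 breaks. The step drawn here, read from left to right, is a haloboration of an alkyne, boron and the halogen adding to one side over four centres. In `FC(F)(F)[C:1]#[C:4]C(F)(F)F`, C1 and C4 are joined by a triple bond, and each of them carries a trifluoromethyl group. In `C[B:3](Cl)[Cl:9]`, B3 carries a methyl group and two chlorine atoms. In `C[B:3](Cl)/[C:1](=[C:4](\[Cl:9])C(F)(F)F)C(F)(F)F`, C1-C4 is a double bond, B3 has kept its methyl group and one chlorine atom, and Cl9 is bonded to C4. Both carbon atoms of that double bond still hold their trifluoromethyl groups.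

Between these two ends lies a saddle point, and one and the same saddle point can be quoted with several numbers, all correct. How high does it stand? Which kind of energy, which zero and which level belong to that figure? How far does the figure move when the structures stay as they are and only the level of the energy changes?

One convention has to come first: here the level is ωB97M-V/def2-TZVP//B3LYP-D3(BJ)/def2-SVP in the gas phase, energies are told in electronic energy and a barrier is measured from the separated molecules, save where something else is named. The saddle point of this step carries a barrier of 23.8 kcal/mol at ωB97M-V/def2-TZVP//B3LYP-D3(BJ)/def2-SVP in the gas phase, in electronic energy, above the separated molecules. That figure belongs to one level among those applied to these structures. Keeping the structures of the saddle point and of the minima on both sides as B3LYP-D3(BJ)/def2-SVP gave them, the barrier in electronic energy above the separated molecules in the gas phase is 19.4 kcal/mol at B3LYP-D3(BJ)/def2-SVP, 21.9 kcal/mol at M06-2X/6-31G(d), 25.7 kcal/mol at M06-2X/def2-TZVP, 21.0 kcal/mol at PBE0-D3(BJ)/def2-TZVP and 23.8 kcal/mol at ωB97M-V/def2-TZVP. Each level can also be held against the one that supplied the geometries, one comparison at a time. In the first comparison, from B3LYP-D3(BJ)/def2-SVP to M06-2X/6-31G(d)//B3LYP-D3(BJ)/def2-SVP the barrier, counted from the separated molecules, rises by 2.5 kcal/mol; both barriers are in electronic energy in the gas phase. The second comparison has the same starting point: from B3LYP-D3(BJ)/def2-SVP to M06-2X/def2-TZVP//B3LYP-D3(BJ)/def2-SVP the barrier, counted from the separated molecules, rises by 6.3 kcal/mol; both barriers are in electronic energy in the gas phase. The third has it too: from B3LYP-D3(BJ)/def2-SVP to PBE0-D3(BJ)/def2-TZVP//B3LYP-D3(BJ)/def2-SVP the barrier, counted from the separated molecules, rises by 1.6 kcal/mol; both barriers are in electronic energy in the gas phase.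

Where does the step lead? The path has a reaction energy of -15.4 kcal/mol at B3LYP-D3(BJ)/def2-SVP in the gas phase, in electronic energy, between the minima at the two ends of the path. The step has a reaction energy of -15.3 kcal/mol at ωB97M-V/def2-TZVP//B3LYP-D3(BJ)/def2-SVP in the gas phase, in electronic energy, between the minima at the two ends of the path.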